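Notes to self on this step: `Fc1cc(F)cc([C:3](/[CH:4]=[CH:1]\[CH3:7])=[O:5])c1>>Fc1cc(F)cc(/[C:3](=[CH:4]/[CH:1]=[CH2:7])[OH:5])c1`. H7-O5 has to be made and H7-C7 has to be broken. The step drawn here, read from left to right, is a [1,5] sigmatropic shift of hydrogen from a methyl group, cis to the carbonyl group, to the oxygen of an enone or enal, giving a dienol. The reactant `[CH3:7]/[CH:1]=[CH:4]\[C:3](=[O:5])c1cc(F)cc(F)c1` is an aryl ketone with an alkene on the carbonyl carbon. C3 is that carbonyl carbon: it carries O5 through a double bond, the aryl ring and C4. The ring is a benzene ring with two fluorines, both meta to the ring carbon bonded to C3. C4 bears one hydrogen and is double-bonded to C1. C1 bears one hydrogen and C7, and C7 is the methyl carbon that holds H7 and two further hydrogens. The chain between the two ends of the shift runs C7, C1, C4, C3, O5. As drawn, C7-C1 rises to a double bond, C1-C4 drops to a single bond, C4-C3 rises to a double bond and C3-O5 drops to a single bond. The product `[CH2:7]=[CH:1]/[CH:4]=[C:3](\[OH:5])c1cc(F)cc(F)c1` has a methylene end at C7, and C3 bears the hydroxyl group of O5 beside the aryl ring. The geometries come from B3LYP-D3(BJ)/def2-SVP; the barriers, electronic energies in the gas phase, count from the reactant at its lowest located minimum. +3.0 kcal/mol: by so much this step's barrier moves from B3LYP-D3(BJ)/def2-SVP, 27.3 kcal/mol, to ωB97M-V/def2-TZVP, 30.3 kcal/mol. In its class, 225 steps computed alike, the same change comes to +2.9 kcal/mol in the median and to between +2.1 kcal/mol and +3.7 kcal/mol in eight of ten: this step lies inside that span. For a next step of this class computed alike, add the class's median to its barrier at B3LYP-D3(BJ)/def2-SVP and allow 0.8 kcal/mol either way for the barrier at ωB97M-V/def2-TZVP: of the steps counted, eight of ten or more bear that out. This step's own barriers, 27.3 kcal/mol at B3LYP-D3(BJ)/def2-SVP and 30.3 kcal/mol at ωB97M-V/def2-TZVP, differ by 3.0 kcal/mol; once the median is added the distance is 0.1 kcal/mol (the sum: 30.2 kcal/mol): within the allowance. This step is not among the 225 steps counted.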